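Before any energy, what do the structures show? The step as drawn is `[CH:1]#[N+:7][O-:6].[CH2:5]=[O:9]>>[CH:1]1=[N:7][O:6][CH2:5][O:9]1`. C1 carries one hydrogen and a triple bond to N7. N7 bears the positive charge and has O6 as its other neighbour, and O6 bears the negative charge. C5 carries two hydrogens and a double bond to O9, and neither partner has any further group. Two bonds form, C1-O9 and O6-C5. O9-C5 drops to a single bond, and C1-N7 is drawn double on the right. The product is a ring of five atoms: C1, N7, O6, C5 and O9. The step drawn here, read from left to right, is a 1,3-dipolar cycloaddition of a nitrile oxide to a carbonyl group.

A sceptic wants three things settled before quoting any height. How high is the saddle point? Counted from what? And how much of the number belongs to the method and the medium of the calculation? The first question needs a convention: barriers are counted from the separated molecules; unless something else is named they are given in electronic energy, in the gas phase, at ωB97M-V/def2-TZVP//B3LYP-D3(BJ)/def2-SVP. For this step the calculation gives a barrier of 13.2 kcal/mol in electronic energy above the separated molecules at ωB97M-V/def2-TZVP//B3LYP-D3(BJ)/def2-SVP in the gas phase.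

That zero is a choice. The two partners also form a complex at the reactant end of the path, a minimum of its own. What does the count look like from there? The saddle point has a barrier of 17.3 kcal/mol in electronic energy above the complex of the two partners at ωB97M-V/def2-TZVP//B3LYP-D3(BJ)/def2-SVP in the gas phase. How far apart do the two zeros lie? Counted from the complex of the two partners the barrier in electronic energy at B3LYP-D3(BJ)/def2-SVP in the gas phase is 4.9 kcal/mol higher than counted from the separated molecules. Keep basis-set superposition in mind: with a double-zeta basis, partners that sit close use each other's basis functions, so the complex and the saddle point both come out a few kcal/mol too low relative to the separated molecules.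

Now the method has to be questioned. How much does the height move from one level to the next? With the saddle point and the minima on both sides kept as optimised at B3LYP-D3(BJ)/def2-SVP, the barrier in electronic energy above the separated molecules in the gas phase comes to 11.7 kcal/mol at B3LYP-D3(BJ)/def2-SVP, 12.2 kcal/mol at B3LYP/6-31G(d), 15.5 kcal/mol at M06-2X/def2-TZVP, 15.3 kcal/mol at ωB97X-D/6-311+G(d,p) and 13.2 kcal/mol at ωB97M-V/def2-TZVP. What does each change amount to, taken one at a time? In electronic energy in the gas phase, the change from B3LYP-D3(BJ)/def2-SVP to B3LYP/6-31G(d)//B3LYP-D3(BJ)/def2-SVP moves the barrier, counted from the separated molecules, by 0.5 kcal/mol, which counts as about the same. Next, in electronic energy in the gas phase, the change from B3LYP-D3(BJ)/def2-SVP to M06-2X/def2-TZVP//B3LYP-D3(BJ)/def2-SVP raises the barrier, counted from the separated molecules, by 3.8 kcal/mol. Then, in electronic energy in the gas phase, the change from B3LYP-D3(BJ)/def2-SVP to ωB97X-D/6-311+G(d,p)//B3LYP-D3(BJ)/def2-SVP raises the barrier, counted from the separated molecules, by 3.6 kcal/mol.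

Last comes the surrounding medium, so far left out of the count. What does a continuum do to the height? Going from the gas phase to a conductor-like polarizable continuum model of acetonitrile at B3LYP-D3(BJ)/def2-SVP, in electronic energy, raises the barrier, counted from the separated molecules, by 2.4 kcal/mol. With the second model, going from the gas phase to the SMD (solvation model based on density) continuum model of acetonitrile at B3LYP-D3(BJ)/def2-SVP, in electronic energy, raises the barrier, counted from the separated molecules, by 1.1 kcal/mol. For the other medium, going from the gas phase to a conductor-like polarizable continuum model of toluene at B3LYP-D3(BJ)/def2-SVP, in electronic energy, raises the barrier, counted from the separated molecules, by 1.2 kcal/mol. And going from the gas phase to the SMD (solvation model based on density) continuum model of toluene at B3LYP-D3(BJ)/def2-SVP, in electronic energy, moves the barrier, counted from the separated molecules, by 0.5 kcal/mol, which counts as about the same.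

Where does the step lead, once the ring `C1=NOCO1` stands closed? The step has a reaction energy of -37.8 kcal/mol in electronic energy between the minima at the two ends of the path at ωB97M-V/def2-TZVP//B3LYP-D3(BJ)/def2-SVP in the gas phase. The same step shows a reaction energy of -30.1 kcal/mol in electronic energy between the minima at the two ends of the path at B3LYP-D3(BJ)/def2-SVP in the gas phase.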